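Start with the groups on the ring, as you find them in `C[C:2]1=[CH:3][C@H:1](F)[O:8]1>>C[C:2](/[CH:3]=[CH:1]/F)=[O:8]`: a fluorine and a hydrogen sit on C1, the methyl group sits on C2, and a single hydrogen sits on C3.

The step drawn here, read from left to right, is a four-electron ring opening of a 2H-oxete.

What does the reactant look like? You have a ring of four atoms, and if you walk around it you meet O8, C2, C3 and C1. O8 is bonded to C1 and to C2 and bears nothing else. C2 and C3 share the one double bond of the ring. C1 is the saturated carbon, with four different neighbours: fluorine, hydrogen, O8 and C3. It is drawn as a stereocentre with a defined configuration.

Which bonds change? Four of them, all between ring atoms. O8-C1 breaks. O8-C2 rises to a double bond. C3-C1 rises to a double bond. C2-C3 drops to a single bond. Is anything gained or lost from the molecule? No: one molecule stands on the left, one stands on the right, and both hold the same atoms. The fluorine stays on C1, the methyl group stays on C2, and the hydrogens stay where they were.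

And what is new in the product? It is an open chain with no ring at all. C2 is now a ketone carbon, bearing the methyl group and doubly bonded to O8. C1 is now an alkene carbon, bearing fluorine and hydrogen and doubly bonded to C3, and that double bond is drawn trans, with the fluorine opposite C2.

In this class one molecule passes through the saddle point; level, geometries and harmonic frequencies: B3LYP-D3(BJ)/def2-SVP; an ideal gas, 298.15 K, 1 atm; barriers count from the reactant at its lowest located minimum.

A Gibbs free energy of activation adds to the electronic barrier the changes in zero-point energy, thermal enthalpy and, times minus the temperature, entropy.

In electronic energy 19.7 kcal/mol, in free energy 18.1 kcal/mol: this reaction's correction comes to -1.6 kcal/mol.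

By itself the entropy term is -0.2 kcal/mol: on one molecule's way to the saddle point, translation and nearly all rotation stay as they were.

In the 212 reactions counted for this class the median correction is -1.9 kcal/mol, four in five from -2.6 kcal/mol to -1.0 kcal/mol; here it lies inside that range.

Among these reactions a correction of -1.9 kcal/mol brought the electronic barrier to the one in free energy, within a margin of 0.9 kcal/mol, in at least four cases in five.

What the median correction gives here, 17.8 kcal/mol, misses the computed 18.1 kcal/mol by 0.3 kcal/mol: inside the margin.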